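Take `O=[C:1]1[CH2:7][C@H:5](c2ccc(Br)cc2)[CH2:2]1>>O=[C:1]=[CH2:7].Brc1ccc([CH:5]=[CH2:2])cc1` and start with the bonds that have to change: C7-C5 and C2-C1 break, while C7-C1 and C5-C2 each rise to a double bond. Are any bonds made between atoms that were apart? None are: every pair bonded in the products is already bonded in the reactant. Now read the reactant for yourself. It is a cyclobutanone, a four-membered ring of carbons with one carbonyl group and one aryl substituent. Go round the ring: C1 is the carbonyl carbon, C7 is a methylene carbon, C5 carries a hydrogen and the bromophenyl group, C2 is the other methylene carbon, and C2 closes back onto C1. Where do the two breaking bonds lie? On opposite sides of the ring: C7-C5 and C2-C1 share no atom. So each ring carbon is left with exactly one ring neighbour. What does that give you? C7 stays on C1, and C1 keeps its oxygen, which gives you ketene, `[CH2:7]=[C:1]=O`, with C1 between C7 and the oxygen. C2 stays on C5, and C5 keeps its aryl group, which gives you the bromostyrene `[CH2:2]=[CH:5]c1ccc(Br)cc1`, with the bromine para to the vinyl group. Do any hydrogens change place? None do: C7 and C2 are methylene carbons in the reactant and methylene ends in the products, and C5 keeps its one hydrogen. Count the molecules: one goes in, two come out. All four bond changes belong to this one step. How high is the pass between the ring and those two fragments?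

Each number in a solvent rests on single points at the gas-phase geometries, in electronic energy at B3LYP-D3(BJ)/def2-SVP, and is set against the gas phase; the barrier is counted from the minimum at the reactant end of the path; up to 0.5 kcal/mol counts as about the same. The calculation gives this fragmentation a barrier of 39.4 kcal/mol in the gas phase. With the conductor-like model, acetonitrile lowers the barrier by 2.1 kcal/mol; toluene lowers it by 1.0 kcal/mol. The bromophenyl group stays attached to C5 throughout this step. With SMD, acetonitrile lowers the barrier by 0.8 kcal/mol; toluene raises it by 0.5 kcal/mol: the second counts as about the same as in the gas phase. For toluene SMD leaves the barrier 1.5 kcal/mol above the conductor-like model's, the larger of the two gaps between the models. The atoms to watch now are the carbons of the ring. The charges are IAO charges. The labelled atoms are these ring carbons as drawn, with C1 the carbonyl carbon, C5 the carbon bearing the bromophenyl group, and C7 and C2 the methylene carbons; at them C7-C5 and C2-C1 break, and C7-C1 and C5-C2 rise to double bonds. Signs aside, the labelled atoms bear about as much charge at the transition state as at the reactant end of the path. Take 100 steps computed alike whose labelled atoms bear about as much charge, signs aside, at the transition state: acetonitrile in the conductor-like model lowers the barrier in 51 of them, leaves it about the same in 33 and raises it in 16; this step is among the 51 with the lower barrier; in SMD acetonitrile lowers this step's barrier.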